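`[Rh+2:2]<-1<-2<-3<-4(<-[c]5(C)[c]4([c]3([c]1([c-]52C)C)C)C)(<-[n:6]1c(ccnc1Sc1ccc(c(c1)Cl)Cl)-c1nccc[cH:4]1)[O:1]C(=[O:5])C`

Several things stay the same across this step. Rh2 keeps its carbon ring with a methyl group on every ring atom, N6 of the pyrimidine stays on Rh2, and O1 of the acetate unit stays on Rh2. The sulfur bridge still carries the dichlorophenyl group at the pyrimidine carbon between the ring nitrogens, and the pyridine ring still hangs from the carbon beside N6. The step reads: `[Rh+2:2]<-1<-2<-3<-4(<-[c]5(C)[c]4([c]3([c]1([c-]52C)C)C)C)(<-[n:6]1c(ccnc1Sc1ccc(c(c1)Cl)Cl)-c1nccc[cH:4]1)[O:1]C(=[O:5])C>>[Rh+2:2]<-1<-2<-3<-45(<-[c]6([c-]1(C)[c]2(C)[c]3([c]64C)C)C)(<-[n:6]1c(nccc1-c1nccc[c:4]51)Sc1cc(c(cc1)Cl)Cl)<-[O:1]=C([OH:5])C`.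

The change drawn is a metalation of an aromatic carbon by rhodium, with the proton passed to a bound carboxylate. Arrows in the drawing mark ligand atoms that lend electrons to the metal, and neighbouring carbons with arrows are held side-on as one unit. A neural network potential named OrbMol v2 produced both energies and geometries.

The ligands on Rh2 at the start include pentamethylcyclopentadienyl and acetate, and N6 joins them on the metal. The pyridine ring offers C4, the ring carbon beside the one joined to the pyrimidine, and C4 carries H4. O5 is the carbonyl oxygen of the acetate at the start and hangs away from the metal. As drawn, Rh2-C4 and H4-O5 form, and C4-H4 breaks, which builds a new ring through Rh2, N6, a pyrimidine carbon, a pyridine carbon and C4. O5 ends as the hydroxyl oxygen of acetic acid, and O1 ends as its carbonyl oxygen, still held on Rh2. The whole bears a single positive charge in all, and no counterion was included. This is a single step of the cycle, from a complex taken as formed.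

The drawing leaves several matters open. Does C4 reach the metal before H4 has left it? Does H4 travel in a line from C4 to O5? Does Rh2-O1 loosen as the acetate takes up the proton? What does the passage cost in energy? The geometries answer first, in turn.

In the starting form Rh2-C4 is 2.70 Å, at the top of the barrier 2.24 Å, in the final form 2.04 Å. C4-H4 is 1.09 Å in the starting form and 1.32 Å at the top of the barrier. At the top of the barrier H4-O5 is 1.33 Å, in the final form 0.98 Å, and the angle C4-H4-O5 is 165° at the top of the barrier. Rh2-O1 is 2.03 Å in the starting form, 2.09 Å at the top of the barrier and 2.17 Å in the final form. Rh2-N6 passes from 2.15 Å in the starting form to 2.14 Å at the top of the barrier and to 2.12 Å in the final form. At the top of the barrier the angle N6-Rh2-C4 is 76°, in the final form 78°, and at the top of the barrier the angle O1-Rh2-C4 comes to 101°.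

The energies come next. OrbMol v2 approximates ωB97M-V/def2-TZVPD, and a small network trained at this level on similar steps corrected its electronic energies. The electronic energies contain no zero-point energy, while a hydrogen moves in this step. The zero is the starting form, in gas-phase electronic energy. The passage takes a climb of 6.5 kcal/mol to the saddle point. One initial conformer underlies the barrier. The barrier starts from the form with one free carboxylate arm, not from the chelate. The end lies 10.3 kcal/mol below the start, leaving an activation barrier of 16.8 kcal/mol for the way back.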